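`C[C:4]#[N+:1][S-:9].C[C:6](C)=[CH:8]C=O`

The question is what happens to the addition of `C[C:4]#[N+:1][S-:9]` to an alkene when the formyl group on C8 is exchanged for a 3-furyl group.

Two bonds have to be made, C4-C8 and S9-C6, and nothing breaks outright as drawn: C8-C6 drops to a single bond, and C4-N1 drops to a double bond. For the formyl member the whole change reads `C[C:4]#[N+:1][S-:9].C[C:6](C)=[CH:8]C=O>>C[C:4]1=[N:1][S:9][C:6](C)(C)[C@H:8]1C=O`, with `C[C:6](C)=[CH:8]C=O` as the alkene; the 3-furyl member has `C[C:6](C)=[CH:8]c1ccoc1` in its place. The exchanged group stands directly on C8, an atom that gains a bond, and it stays there in the product. C6, the other alkene carbon, carries two methyl groups in both members, and the other reactant is the same molecule in both.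

Three questions are open. What does the exchange do to the barrier? What happens at each of the two new bonds? How is charge spread over the reacting atoms?

Energies come first. Throughout, barriers are counted from the separated molecules; unless something else is named they are given in electronic energy, in the gas phase, at ωB97M-V/def2-TZVP//B3LYP-D3(BJ)/def2-SVP. In the calculation, going from the formyl member to the 3-furyl member raises the barrier in electronic energy above the separated molecules at ωB97M-V/def2-TZVP//B3LYP-D3(BJ)/def2-SVP in the gas phase by 4.7 kcal/mol, from 6.1 kcal/mol to 10.8 kcal/mol. Beside this, the barrier in electronic energy above the separated molecules at B3LYP-D3(BJ)/def2-SVP in the gas phase for the 3-furyl member, 6.6 kcal/mol, is higher than that for the formyl member, 2.8 kcal/mol.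

Now the transition states, one member beside the other. For what comes now, charges are IAO charges and bond orders are Wiberg bond orders in the IAO basis, at B3LYP-D3(BJ)/def2-SVP. As to the position on the path, the transition state is early in both members. At the atom that carries the group, the new bond is C4-C8, and in the optimised structures C4-C8 at the transition state of the formyl member, 2.27 Å, is longer than that bond at the transition state of the 3-furyl member, 2.21 Å. The new bond at the other end of the alkene is S9-C6. Here S9-C6 at the transition state of the 3-furyl member, 2.74 Å, is longer than that bond at the transition state of the formyl member, 2.55 Å.

What charges do the reacting carbons carry at these structures? On C8 itself, the charge on C8 at the transition state of the formyl member, -0.25 e, is more negative than that at the transition state of the 3-furyl member, -0.19 e. At C4, the new neighbour of C8, the charge on C4 at the transition state of the 3-furyl member, 0.14 e, is more negative than that at the transition state of the formyl member, 0.17 e. At C6, the carbon that takes up the sulfur, the charge on C6 at the transition state of the formyl member, 0.07 e, and that at the transition state of the 3-furyl member, 0.06 e, are about the same.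

Where does the step end? The formyl member arrives at `CC1=NSC(C)(C)[C@H]1C=O` and the 3-furyl member at `CC1=NSC(C)(C)[C@H]1c1ccoc1`, and for these two products the reaction energy in electronic energy between the separate, relaxed molecules of the two sides at ωB97M-V/def2-TZVP//B3LYP-D3(BJ)/def2-SVP in the gas phase for the 3-furyl member, -49.3 kcal/mol, is lower than that for the formyl member, -45.4 kcal/mol.

One reacting atom with a charge in the calculation remains, the sulfur that closes the ring onto C6. On S9, the charge on S9 at the transition state of the formyl member, 0.03 e, is more positive than that at the transition state of the 3-furyl member, -0.05 e.

Does the charge on S9 at the transition state go along with the barrier in this pair?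

In this pair the lower barrier in electronic energy above the separated molecules at ωB97M-V/def2-TZVP//B3LYP-D3(BJ)/def2-SVP in the gas phase goes with the more positive charge on S9 at the transition state.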